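`C[SiH2:2][CH2:9]/[CH:8]=[CH:4]/c1ccc(F)cc1>>C[SiH2:2][C@H:4](c1ccc(F)cc1)[CH:8]=[CH2:9]`

`CCC(=O)/[CH:4]=[CH:8]/[CH2:9][SiH2:2]C>>CCC(=O)[C@H:4]([CH:8]=[CH2:9])[SiH2:2]C`

The two reactions drawn here belong to one class: read from left to right, each is a 1,3-silyl shift of an allylsilane.

The 4-fluorophenyl member and the propanoyl member share one reacting frame: a silicon atom, Si2, carrying a methyl group and two hydrogens, is bonded to the methylene carbon C9 of an allyl chain of C9, C8 and C4, with the double bond between C8 and C4. In both reactions Si2-C9 breaks and Si2-C4 forms, C8-C4 drops to a single bond and C9-C8 rises to a double bond. The one group that differs stands on C4, the atom that receives the new bond to Si2. In the 4-fluorophenyl member it is a benzene ring joined to C4 through one ring carbon, with a fluorine atom on the ring carbon opposite. In the propanoyl member it is a carbonyl group joined to C4 through its carbon, and that carbon also bears an ethyl group. Each product is again an allylsilane: C4 holds Si2, one hydrogen, the varied group and a vinyl group made of C8 and C9, with C9 as its terminal methylene carbon. C4 is a stereocentre in both products.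

Each structure is the one optimised in the gas phase, with the solvent model added by a single-point calculation; no lower barrier is named where the two lie within 1.0 kcal/mol; electronic energy and the level B3LYP-D3(BJ)/def2-SVP apply to every barrier here; a barrier means, for both members, the height above the reactant at its lowest located minimum. In the gas phase the calculation gives 47.9 kcal/mol for the 4-fluorophenyl member and 42.3 kcal/mol for the propanoyl member; between the two lies a gap of 5.6 kcal/mol, the propanoyl member being the lower. The barriers in a conductor-like polarizable continuum model of toluene are 47.3 kcal/mol for the 4-fluorophenyl member and 41.9 kcal/mol for the propanoyl member; the propanoyl member's is the lower by 5.4 kcal/mol. From the gas phase to the conductor-like model of toluene the 4-fluorophenyl member's barrier moves by -0.6 kcal/mol and the propanoyl member's by -0.4 kcal/mol; taken as the propanoyl member's barrier less the 4-fluorophenyl member's, the gap is -5.6 kcal/mol in the gas phase and -5.4 kcal/mol in the conductor-like model of toluene, a move of 0.2 kcal/mol. With 245 pairs of 186 reactions of this class counted, the same change of medium moves a barrier by 0.6 kcal/mol in the median and a pair's gap by 0.2 kcal/mol, sizes without sign; eight of ten gaps move by 0.5 kcal/mol or less; where the gap is called in the gas phase, in 158 pairs, the order holds in the conductor-like model of toluene in 154, turns in none and is too close to call in 4; the count takes in this pair too. For a further pair of this class, what the gap is in the gas phase serves as the estimate in the conductor-like model of toluene, and eight of ten stay within 0.5 kcal/mol of that; the barriers themselves move at least twice as far: 0.6 kcal/mol in the median against 0.2 kcal/mol; these numbers are on the change of medium alone, not on how true the continuum model is. This pair's gap moves by 0.2 kcal/mol, within the allowance of 0.5 kcal/mol; the propanoyl member has the lower barrier in the gas phase and in the conductor-like model of toluene alike: the order holds.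

How often such an estimate holds was counted on some computed cases of the class; for further cases it may hold less often.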